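Read from the left, `C[NH:5][CH:6](C)[CH:1]=O>>C/[N:5]=[CH:6]/C.O=[CH2:1]` calls for one new bond, C1-H5, and for the breaking of two, N5-H5 and C6-C1. Steps of two public data sets, computed anew, with the same pattern of forming, breaking and order-changing bonds between the same elements make up its class. The reactant is a single open-chain amino aldehyde with no ring and no formal charge. Its carbonyl carbon, C1, bears the oxygen, one hydrogen and C6. C6 bears a methyl group, one hydrogen, N5 and C1. N5 is a secondary amine nitrogen and bears a methyl group, H5 and C6. The two heteroatoms therefore stand on neighbouring carbons, and the link between those carbons is the bond that has to break. H5 starts on N5 and has to end on C1, an atom two bonds away from N5 through C6. The carbon-oxygen bond at C1 is drawn double on both sides of the reaction, and the two methyl groups keep their places on N5 and C6. All of the bond changes belong to a single step with no drawn intermediate. At the saddle point, the reacting atoms N5, C6, C1 and H5 form a ring of four atoms. Breaking C6-C1 divides the carbon chain, so one molecule gives two. In the first product, C6-N5 rises to a double bond, which makes an imine, drawn with its two methyl groups trans across that bond; C6 keeps one hydrogen, and N5 now bears no hydrogen. The second product is formaldehyde, in which C1 now bears two hydrogens, one of them the former H5.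

On geometries from B3LYP-D3(BJ)/def2-SVP throughout: electronic energies in the gas phase, with barriers from the minimum at the reactant end of the path. Between B3LYP/def2-SVP and B3LYP-D3(BJ)/def2-SVP this step's barrier moves by -0.2 kcal/mol: from 78.0 kcal/mol to 77.8 kcal/mol. The class's own record, 175 steps computed alike: a median move of 0.0 kcal/mol, eight of ten from -0.5 kcal/mol to +0.6 kcal/mol: this step lies inside that span. The class's median move, 0.0 kcal/mol, is small: what counts on a next step of this class computed alike is the allowance: the barrier at B3LYP/def2-SVP with the median added came within 0.6 kcal/mol of the barrier at B3LYP-D3(BJ)/def2-SVP in eight of ten or more of these steps. For this step too the sum came within the allowance: 78.0 kcal/mol, 0.2 kcal/mol from its barrier at B3LYP-D3(BJ)/def2-SVP; without the median added the miss is 0.2 kcal/mol; this step is itself among the 175 steps counted.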